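The azide `N#CC[N:9]=[N+:4]=[N-:8]` carries its three nitrogen atoms in a row: N9, N4 and N8. N9 bears a methylene group that in turn holds a cyano group; N4 is drawn with a positive formal charge and the terminal N8 with a negative one. The alkene `[CH2:7]=[CH:1]C` has two different ends. C1 carries a methyl group and one hydrogen, and C7 is an unsubstituted methylene end. With the labels in place the reaction is `N#CC[N:9]=[N+:4]=[N-:8].C[CH:1]=[CH2:7]>>C[C@@H:1]1[N:9](CC#N)[N:4]=[N:8][CH2:7]1`.

The product `C[C@H:1]1[CH2:7][N:8]=[N:4][N:9]1CC#N` is a ring of five atoms as drawn, made up of C1, N9, N4, N8 and C7. Two bonds form. N9-C1 forms between the substituted nitrogen and the methyl-bearing carbon, and N8-C7 forms between the terminal nitrogen and the methylene end. Within the partners, C1-C7 drops to a single bond and N9-N4 drops to a single bond, while N4 and N8 are joined by a double bond in both drawings. The cyanomethyl group and the methyl group end up on neighbouring ring atoms, N9 and C1. At the transition state the reacting atoms form a ring of five atoms.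

The drawings leave several things open. How high is the barrier? Where on the path does the transition state lie? Does the path pass through one stage or through several? How far has each of the two new bonds come at a given point of the path?

Conventions come next: by bond order is meant the Wiberg bond order in the IAO basis, by charge the IAO charge; the level is B3LYP-D3(BJ)/def2-SVP in the gas phase and the energies are given in electronic energy, unless something else is named; a barrier is counted from the complex of the two partners.

The path is followed from the reactant end, and the two contacts between the partners, nitrogen to carbon at either end of the azide, are what to look at there. In the calculation, at 2% of the stretch of the path in which the bonds change the electronic energy at B3LYP-D3(BJ)/def2-SVP in the gas phase is 8.4 kcal/mol above the complex of the two partners, with N9-C1 at 2.59 Å (bond order 0.05), N8-C7 at 2.60 Å (0.06).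

The next thing to look for is the top of the profile, with the same two contacts. The calculation finds that at 43% of that stretch the energy is 16.8 kcal/mol, with N9-C1 at 2.22 Å (bond order 0.29), N8-C7 at 2.12 Å (0.37). This point is the saddle point itself: the transition state comes at 43% of the stretch of the path in which the bonds change. As to its character, judged by how far the bond changes have come, the transition state is early. The climb comes out as a barrier in electronic energy above the complex of the two partners at B3LYP-D3(BJ)/def2-SVP in the gas phase that comes to 16.8 kcal/mol. A single-point energy on the same geometries yields a barrier in electronic energy above the complex of the two partners at ωB97M-V/def2-TZVP//B3LYP-D3(BJ)/def2-SVP in the gas phase that comes to 21.7 kcal/mol.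

The question of the shape of the path comes next; according to the computed profile, the path has a single stage. For the two new bonds taken singly, N8-C7 is half changed at 52% of the stretch of the path in which the bonds change, and N9-C1 is half changed at 59% of that stretch.

What remains is the product end, where the five ring atoms approach the arrangement drawn for the product and the two new bonds can be checked once again. There, at 97% of the stretch of the path in which the bonds change the electronic energy at B3LYP-D3(BJ)/def2-SVP in the gas phase is 16.7 kcal/mol below the complex of the two partners, with N9-C1 at 1.65 Å (bond order 0.86), N8-C7 at 1.54 Å (0.96).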